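The forecaster could see the structures, the bonds that change, the level and the medium, and it could see no number of the calculation. What it had in view is this step: `CC(=O)OC[C:1](=[CH2:6])[CH2:5][S:3][C:7]#[N:4]>>CC(=O)OC[C:1]([CH2:6][N:4]=[C:7]=[S:3])=[CH2:5]`.

The step drawn here, read from left to right, is a [3,3]-sigmatropic rearrangement of an allylic cyanate or thiocyanate to an isocyanate or isothiocyanate.

What does the drawing settle? On the left, C1 carries the acetoxymethyl group and a double bond to C6, and C5 links C1 to S3, which bears the cyano group made of C7 and N4. N4-C6 forms and S3-C5 breaks. C1-C6 drops to a single bond, and C5-C1 rises to a double bond. C7-S3 rises to a double bond, and N4-C7 drops to a double bond. The reacting atoms C6, C1, C5, S3, C7 and N4 form a ring of six atoms at the transition state. The drawing leaves three things open: how high the climb is, how long the two partial bonds are, and what the transition state looks like.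

The forecaster reasoned that the acetoxymethyl group should matter little because the group itself should take no part in the bonds that change. The forecaster reasoned that this step should need mild heating, and it inferred a barrier height from that. The forecaster thought that soft and polarizable sulfur would let S3-C5 stretch a long way ahead of the forming N4-C6. It expected the forming bond to be the shorter of the two, and it guessed a length for each. The forecaster judged the transition state central because the step should be mildly exothermic and both bonds should stand at comparable fractions of their change.

What has to be known now? A height needs a convention: unless the sentence names something else, read every energy as enthalpy at M06-2X/def2-TZVP on geometries from B3LYP-D3(BJ)/def2-SVP in the gas phase and every barrier as measured from the minimum at the reactant end of the path. Does the height depend on the method? Across the methods tried, the barrier in enthalpy above the minimum at the reactant end of the path in the gas phase, always with the saddle point and the minima on both sides as optimised at B3LYP-D3(BJ)/def2-SVP, comes to 17.4 kcal/mol at B3LYP-D3(BJ)/def2-SVP, 23.4 kcal/mol at M06-2X/6-31G(d), 24.6 kcal/mol at ωB97X-D/def2-SVP, 25.4 kcal/mol at ωB97X-D/def2-TZVP and 24.5 kcal/mol at M06-2X/def2-TZVP. The blind forecast of 27.0 kcal/mol for the barrier in enthalpy above the minimum at the reactant end of the path at M06-2X/def2-TZVP//B3LYP-D3(BJ)/def2-SVP in the gas phase came out 2.5 kcal/mol too high.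

Does a continuum medium move that height? Going from the gas phase to the SMD (solvation model based on density) continuum model of acetonitrile at B3LYP-D3(BJ)/def2-SVP, in electronic energy, moves the barrier, counted from the reactant at its lowest located minimum, by 0.9 kcal/mol: the two values count as about the same. Going from the gas phase to the SMD (solvation model based on density) continuum model of toluene at B3LYP-D3(BJ)/def2-SVP, in electronic energy, moves the barrier, counted from the reactant at its lowest located minimum, by 0.7 kcal/mol: the two values count as about the same. And what separates the two ends of the path? The step comes with a reaction energy that comes to -5.3 kcal/mol in enthalpy between the minima at the two ends of the path at M06-2X/def2-TZVP//B3LYP-D3(BJ)/def2-SVP in the gas phase.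

Is the stationary point a true saddle? The structure has a single imaginary frequency of 279i cm-1, and the path has a single stage.

How long are the partial bonds? The breaking bond has an S3-C5 distance of 1.87 Å at the reactant end of the path and an S3-C5 distance of 2.57 Å at the transition state. The forecast of 2.50 Å for S3-C5 came out 0.07 Å too short, which counts as a hit. The new bond has an N4-C6 distance of 1.43 Å at the product end of the path, and the optimised transition state has an N4-C6 distance of 2.15 Å at the transition state. The forecast of 2.20 Å for N4-C6 came out 0.05 Å too long, which counts as a hit.

How far has each bond travelled at that point? Answering this takes a measure of bonding: by bond order is meant the Wiberg bond order in the IAO basis, by charge the IAO charge, at B3LYP-D3(BJ)/def2-SVP. The computed structure has an N4-C6 bond order of 0.31 at the transition state and an S3-C5 bond order of 0.34. Around the ring stand a C7-S3 bond order of 1.52 and an N4-C7 bond order of 2.40, and on the allyl side a C5-C1 bond order of 1.49 and a C1-C6 bond order of 1.41.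

What happens on sulfur? The calculation has S3 with a charge of 0.23 e at the reactant end of the path and S3 with a charge of 0.01 e at the transition state.

Expressed as progress, N4-C6 stands at 31% of its change in bond order, and S3-C5 stands at 64% of its change in bond order. These fractions lie further apart than the comparable ones that the forecaster expected. On average the two forming and breaking bonds stand at 47% of their change in bond order. The blind forecast that the transition state would be central holds: the saddle point is central.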